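`CC/[C:5](=[N:8]\C)[O:9][c:2]1ccccc1>>CC[C:5]([N:8](C)[c:2]1ccccc1)=[O:9]`

`COC/[C:5](=[N:8]\C)[O:9][c:2]1ccccc1>>COC[C:5]([N:8](C)[c:2]1ccccc1)=[O:9]`

One class holds both reactions shown: taken from left to right as drawn, either one is a Chapman rearrangement.

Both reactions have the same reacting atoms: C2, a carbon of a phenyl ring, together with C5, N8 and O9. The first reaction drawn is the ethyl member and the second is the methoxymethyl member. On the left-hand side of each stands a phenyl imidate, in which C5 is joined to both N8 and O9, N8 carries a methyl group, and O9 carries the phenyl ring through C2. On the right-hand side of each stands a tertiary amide, in which N8 bears both the methyl group and the phenyl ring. The right-hand side has a new bond, C2-N8, and the bond C2-O9 is gone. O9-C5 rises to a double bond, and C5-N8 drops to a single bond. The one group that differs is the substituent on C5: an ethyl group in the ethyl member, a methoxymethyl group in the methoxymethyl member. On both sides this group sits directly on C5, an atom whose bonds change, and it is attached there through a methylene carbon. That methylene carbon separates the ether oxygen of the methoxymethyl group from C5.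

The four numbers rest on the structures optimised in the gas phase; reaction energies are ranked with their signs, the more negative being the lower, and not ranked at 1.0 kcal/mol or less apart; only the medium changes; the reaction energies stay electronic and at B3LYP-D3(BJ)/def2-SVP; a reaction energy is, for both members, the difference between the reactant and the product, each at its lowest located minimum, left-hand side subtracted from right-hand side.

In the gas phase the ethyl member shows a reaction energy of -22.1 kcal/mol, the methoxymethyl member one of -20.9 kcal/mol, so that the ethyl member lies 1.2 kcal/mol lower.

The reaction energies in a conductor-like polarizable continuum model of toluene are -22.8 kcal/mol (the ethyl member) and -22.7 kcal/mol (the methoxymethyl member), 0.1 kcal/mol from each other: no lower member is named.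

The difference, the methoxymethyl member's reaction energy less the ethyl member's, is what a formal exchange would cost or give: the methoxymethyl member's reaction forwards together with the ethyl member's backwards.

On going from the gas phase to the conductor-like model of toluene the reaction energy of the ethyl member shifts by -0.7 kcal/mol, the one of the methoxymethyl member by -1.8 kcal/mol; the difference reads +1.2 kcal/mol in the gas phase and +0.1 kcal/mol in the conductor-like model of toluene and so changes by 1.1 kcal/mol.

The count for this class covers 178 pairs built from 132 reactions: signs aside, the median is 0.7 kcal/mol for a reaction energy's shift and 0.2 kcal/mol for a difference's change, and 0.5 kcal/mol bounds the change in eight pairs out of ten; for the 67 pairs that can be ranked in the gas phase, the ranking in the conductor-like model of toluene is the same in 53, reversed in none and too close to call in 14; this pair was itself counted.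

If a further pair from the class is to be judged, take the difference as it stands in the gas phase and use that value in the conductor-like model of toluene: eight pairs out of ten stay within 0.5 kcal/mol; in 53 of the 67 ranked pairs the lower member stays the same; for a single reaction energy the median shift is 0.7 kcal/mol, two times the difference's 0.2 kcal/mol or more; the accuracy of the continuum model is not what these counts test.

This pair's own difference changes by 1.1 kcal/mol between the two settings, outside the rule's 0.5 kcal/mol; the ranking that can be given in the gas phase, with the ethyl member lower, is too close to call in the conductor-like model of toluene.

How often such an estimate holds was counted on some computed cases of the class; for further cases it may hold less often.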